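Student: In this amine borane and this imine, which atoms react, and what sits on them?

Tutor: Let us take the drawing as it stands, with an eye on the groups on and next to the reacting atoms: `[BH3-:1][NH3+:8].C[C:9](C)=[N:2]c1c(F)c(F)c(F)c(F)c1F>>[BH2:1][NH2:8].C[CH:9](C)[NH:2]c1c(F)c(F)c(F)c(F)c1F`. The step drawn here, read from left to right, is a transfer of two hydrogens from an amine borane to an imine.

On the left, `[BH3-:1][NH3+:8]` is the amine borane. B1 carries three hydrogens, among them H1, and a formal negative charge. Its neighbour N8 carries three hydrogens, among them H8, and a formal positive charge. The imine is `C[C:9](C)=[N:2]c1c(F)c(F)c(F)c(F)c1F`. Its C9 carries two methyl groups and a double bond to N2. N2 carries a six-membered carbon ring, and each ring carbon other than the one joined to N2 bears a fluorine, five fluorines in all.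

Now the changes, atom by atom. H8 leaves N8, so H8-N8 breaks, and H1 leaves B1, so B1-H1 breaks. H8 passes to N2, where H8-N2 forms. H1 passes to C9, where H1-C9 forms. C9-N2 drops to a single bond. The product `[BH2:1][NH2:8]` has two hydrogens on B1 and two on N8, and its drawing carries no formal charges. The amine `C[CH:9](C)[NH:2]c1c(F)c(F)c(F)c(F)c1F` has the former H1 on C9 and the former H8 on N2.

As its zero a barrier has the separated molecules; every structure stays as optimised in the gas phase; a solvent model changes the energy alone; every barrier here is an electronic energy at B3LYP-D3(BJ)/def2-SVP. For this step a barrier of 2.4 kcal/mol in the gas phase stands beside one of 8.5 kcal/mol in a conductor-like polarizable continuum model of toluene; the shift with the change of medium is +6.1 kcal/mol. With 117 steps of this class counted, eight of ten shifts lie from +3.7 kcal/mol to +6.1 kcal/mol, around a median of +5.2 kcal/mol; this step belongs to those counted and lies at the upper edge of that span. For a further step that belongs to this class, its barrier in the gas phase plus 5.2 kcal/mol stands for the one in the conductor-like model of toluene, in most cases within 1.5 kcal/mol, the farthest that the span runs from its median; the margin takes up the spread of the shift: how near a continuum model comes to a real solvent is another matter. On the present step 2.4 kcal/mol plus 5.2 kcal/mol comes out at 7.6 kcal/mol; the barrier computed in the conductor-like model of toluene is 8.5 kcal/mol, so that 0.9 kcal/mol lies between the two, inside the margin; the barrier in the gas phase, left as it is, lies 6.1 kcal/mol from the value computed in the conductor-like model of toluene.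

How often such an estimate holds was counted on some computed cases of the class; for further cases it may hold less often.

On the same geometries the more reliable ωB97M-V/def2-TZVP gives this step a gas-phase barrier of 11.2 kcal/mol.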